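Study notes, one pair to keep straight: `Fc1ccc([C@@H:4]2[CH2:2][CH:7]=[N:1]2)cc1>>Fc1ccc(/[CH:4]=[N:1]/[CH:7]=[CH2:2])cc1` and `O=[N+]([O-])c1ccc([C@H:4]2[CH2:2][CH:7]=[N:1]2)cc1>>O=[N+]([O-])c1ccc(/[CH:4]=[N:1]/[CH:7]=[CH2:2])cc1`. The two reactions shown share their class: either one, taken from left to right as drawn, is a four-electron ring opening of a 1-azetine.

One group is swapped between the two: the aryl group on C4 is the 4-fluorophenyl group in the 4-fluorophenyl member and the 4-nitrophenyl group in the 4-nitrophenyl member. The fluorine or the nitro group stands on the benzene ring carbon opposite the one bonded to C4. On each side of each reaction, then, the aryl group hangs directly on an atom whose bonds change, while the swapped fluorine or nitro group stands further off, across the benzene ring from C4.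

Left-hand side, both members: a four-membered ring with one carbon-nitrogen double bond in it. Reading round that ring gives C4, C2, C7, N1, and back to C4, with the double bond between C7 and N1. Right-hand side, both members: an open chain reading C4, N1, C7, C2, with C2 as a terminal methylene. C2-C4 breaks, and the ring is gone with it. C2-C7 rises to a double bond. N1-C4 rises to a double bond. C7-N1 drops to a single bond. The right-hand side has no bond between atoms that stand unbonded on the left.

Both reaction energies are defined alike: the difference between the reactant and the product, each at its lowest located minimum, with the left-hand side subtracted; a difference of 1.0 kcal/mol or less is too close to call; above that, the lower reaction energy is the more negative or less positive one; gas phase and electronic energy are common to the four reaction energies; at neither level is a structure relaxed again: reactants and products stand as optimised at B3LYP-D3(BJ)/def2-SVP. The 4-fluorophenyl member has a reaction energy of -17.4 kcal/mol at B3LYP/def2-SVP, the 4-nitrophenyl member one of -16.2 kcal/mol: a difference of 1.2 kcal/mol, and the 4-fluorophenyl member lies lower. Taken at B3LYP-D3(BJ)/def2-SVP, the reaction energy is -16.2 kcal/mol in the 4-fluorophenyl member's case and -15.0 kcal/mol in the 4-nitrophenyl member's; the difference comes to 1.2 kcal/mol, and the lower value belongs to the 4-fluorophenyl member. Subtracting the 4-fluorophenyl member's reaction energy from the 4-nitrophenyl member's gives the energy of a formal exchange: the 4-nitrophenyl member's reaction forwards, the 4-fluorophenyl member's backwards. As the level changes, the 4-fluorophenyl member's reaction energy shifts by +1.2 kcal/mol, the 4-nitrophenyl member's by +1.2 kcal/mol; the difference is +1.2 kcal/mol both times: unchanged to the tenth. For this class the count runs over 399 pairs, which draw on 336 reactions: the median sizes are 1.0 kcal/mol for the shift of a reaction energy and 0.3 kcal/mol for the change of a difference; in eight pairs out of ten the change stays at 0.7 kcal/mol or less; a lower member can be named at B3LYP/def2-SVP in 312 pairs: at B3LYP-D3(BJ)/def2-SVP the same member is lower in 297, the other in 1, and the call is too close in 14; this pair is part of that count. For one more pair from the class, carry the difference at B3LYP/def2-SVP over unchanged; eight times out of ten the difference at B3LYP-D3(BJ)/def2-SVP lies within 0.7 kcal/mol of that; in 297 of the 312 ranked pairs the lower member stays the same; one reaction energy alone shifts by 1.0 kcal/mol in the median, at least double the 0.3 kcal/mol of a difference; the 0.7 kcal/mol reflects how the differences scatter, not how accurate either level is. The rule holds exactly here: the difference is the same to the tenth at both settings; the ranking is the same both times: the 4-fluorophenyl member lies lower at B3LYP/def2-SVP and at B3LYP-D3(BJ)/def2-SVP.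

How often such an estimate holds was counted on some computed cases of the class; for further cases it may hold less often.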